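`FC(F)(F)[C:3]([O:8][C@H:6](Cc1ccccc1)[CH:1]=[CH2:7])=[NH:9]`

A trifluoromethyl group sits on C3 and a benzyl group on C6 in the reaction as drawn: `FC(F)(F)[C:3]([O:8][C@H:6](Cc1ccccc1)[CH:1]=[CH2:7])=[NH:9]>>FC(F)(F)[C:3](=[O:8])[NH:9][CH2:7]/[CH:1]=[CH:6]\Cc1ccccc1`. As drawn, from left to right, this step is a [3,3]-sigmatropic rearrangement of an allylic imidate to an amide (the Overman type).

What does the reactant hold at its reacting atoms? C3 carries the trifluoromethyl group, a double bond to N9 and a single bond to O8. N9 bears one hydrogen. O8 bridges C3 and C6. C6 is a stereocentre: it bears one hydrogen, the benzyl group, O8 and the vinyl carbon C1. C1 bears one hydrogen and a double bond to C7, and C7 is a terminal methylene end. No bond to the fluorines or to the phenyl ring changes.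

Which bonds change? One bond forms and one breaks. N9-C7 forms, joining the nitrogen to the methylene end. O8-C6 breaks, parting the oxygen from the stereocentre. Four further bonds change their order. C3-O8 rises to a double bond, and N9-C3 drops to a single bond. C6-C1 rises to a double bond, and C1-C7 drops to a single bond.

What shape do the reacting atoms take at the saddle point? In the calculation they form a ring of six atoms, a chair, running N9, C3, O8, C6, C1, C7 and back to N9.

What is new in the product? C3 is now a carbonyl carbon that still bears the trifluoromethyl group, and N9 is the amide nitrogen, bearing one hydrogen and C7. C6 bears one hydrogen, the benzyl group and its double bond to C1, and the stereocentre of the reactant is gone. The new double bond is drawn cis, with C7 on C1 and the benzyl group on C6 on the same side.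

Barriers from the reactant at its lowest located minimum, in electronic energy, in the gas phase, on geometries optimised at B3LYP-D3(BJ)/def2-SVP. This step's barrier reads 40.6 kcal/mol at M06-2X/def2-TZVP and 39.2 kcal/mol at ωB97M-V/def2-TZVP, a move by -1.4 kcal/mol. That move has a median of -2.1 kcal/mol in its class (85 steps computed alike) and runs from -3.0 kcal/mol to -1.4 kcal/mol in eight of ten: this step lies at the upper edge of that span. What to allow for on a next step of this class computed alike: 0.9 kcal/mol around the barrier at M06-2X/def2-TZVP with the class's median added, as in eight of ten or more of these steps. For this step the sum is 38.5 kcal/mol and the barrier at ωB97M-V/def2-TZVP 39.2 kcal/mol: 0.7 kcal/mol apart, within the allowance; with nothing added the two barriers lie 1.4 kcal/mol apart; this step is one of the 85 steps counted.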